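The forecaster in this case saw the drawn structures, the bonds that change and the question put to it; it saw no number of the calculation, neither an energy nor a distance. The reaction as drawn is `c1c(-c2ccc(cc2)-n2c3c([nH]c(c([c:7]3[O-:3])C#N)=O)cc2)c(OC)ccc1.[CH3:9][Cl:8]>>c1n(c2c(c1)[nH]c(=O)c(C#N)[c:7]2[O:3][CH3:9])-c1ccc(cc1)-c1c(cccc1)OC.[Cl-:8]`. On the left, O3 bears the formal negative charge and is bonded to the ring carbon C7, while C9 is the methyl carbon bonded to Cl8. On the right, O3 is bonded to C9, and Cl8 stands alone as chloride. Two bonds are marked for change: O3-C9 forms and C9-Cl8 breaks. What happens here is an SN2 attack on an alkyl halide by an aryloxide.

The forecaster reasoned that the negative charge on O3 would spread into the cyano group and the ring carbonyl. The anion should then be much more stabilized than a simple phenoxide, and the forecaster judged O3 a poor nucleophile. The forecaster thought the small methyl group would meet only a slight extra cost from the groups flanking O3. It concluded that the transition state would lie above the separated partners in electronic energy. It reasoned that combining two molecules into one at standard pressure would add a further cost in free energy. The forecaster inferred its barrier from those two contributions. A weak nucleophile should give a transition state that is fairly central to slightly late. The forecaster expected C9-Cl8 to be stretched well past its normal length. O3-C9 should remain well longer than a finished ether bond.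

Now the calculated values, item by item. OrbMol v2 (a neural network potential) gave structures and energies. Throughout, counting starts at the separate molecules, in gas-phase free energy (low modes treated after Grimme, at 298 K and 1 atm), if nothing else is said. For the step as a whole, the computation shows a 22.9 kcal/mol reaction energy, between the separate, relaxed molecules of both sides. How high is the step? It has a 24.4 kcal/mol barrier. The blind forecast of 23.0 kcal/mol for the barrier came out 1.4 kcal/mol too low. The path started from a single starting conformer.

What does the saddle point look like? For the bonds, Wiberg bond orders and charges were taken from GFN2-xTB. Around C9, the geometry shows an angle O3-C9-Cl8 of 180° at the saddle point. Across the reacting atoms, the structure has a bond order of 0.49 for O3-C9 in the transition state, a bond order of 0.36 for C9-Cl8 and a bond order of 1.31 for C7-O3. The substrate has given up charge at the transition state, and the chloromethane has taken up charge at the saddle point.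

The lengths come next, beginning with the ether link. The calculation gives an O3-C9 distance of 1.46 Å at the path's product end, against O3-C9 measuring 1.88 Å at the saddle. The guess of 1.93 Å for O3-C9 came out 0.05 Å too long. The other changing bond appears with C9-Cl8 of length 1.80 Å at the reactant end, against C9-Cl8 measuring 2.40 Å at the saddle point. The guess of 2.17 Å for C9-Cl8 lay 0.23 Å too short. The potential approximates ωB97M-V with def2-TZVPD.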